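`FC(F)(F)[C:2]1=[C:8](C(F)(F)F)[C@@H:5]2O[C@H:1]1[CH:3]=[CH:6]2>>FC(F)(F)[C:2]#[C:8]C(F)(F)F.o1[cH:5][cH:6][cH:3][cH:1]1`

`FC(F)(F)[C:2]1=[C:8](C(F)(F)F)[C@:5]2(c3ccccc3Cl)O[C@H:1]1[CH:3]=[CH:6]2>>FC(F)(F)[C:2]#[C:8]C(F)(F)F.Clc1ccccc1-[c:5]1o[cH:1][cH:3][cH:6]1`

The two reactions shown share their class: either one, taken from left to right as drawn, is a retro-Diels-Alder loss of an alkyne from a 7-oxanorbornadiene to a furan.

The single change between the two structures is at C5: the hydrogen member carries a hydrogen there, and the 2-chlorophenyl member carries a 2-chlorophenyl ring. The left-hand side of each reaction is one bicyclic molecule with C1 and C5 as its bridgeheads. Three bridges join them: the ring oxygen, the pair C3 and C6, and the pair C2 and C8, where C2 and C8 each carry a trifluoromethyl group. The right-hand side of each reaction is two separate molecules. One is an alkyne with C2 and C8 as its triple-bonded carbons, the same molecule for both members. The other is a five-membered furan ring made of the oxygen, C5, C6, C3 and C1: plain furan for the hydrogen member, and a furan with the aryl ring on C5 for the 2-chlorophenyl member.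

In both reactions, C5-C8 and C1-C2 are lost. C2-C8 rises to a triple bond. C5-C6 rises to a double bond, and C3-C1 rises to a double bond. C6-C3 drops to a single bond.

On the left-hand side the changed group stands on the bridgehead C5, and on the right-hand side on the furan carbon C5, next to the ring oxygen: on each side, an atom whose bonds change. The chlorine stands on the aryl carbon next to the one bonded to C5.

The reaction energies compared are electronic ones, for the gas phase; which member has the lower, that is the more negative, reaction energy is said only for differences above 1.0 kcal/mol; one definition serves both members: right-hand side less left-hand side, taken between the separate, relaxed molecules of the two sides; structures are not part of the comparison: reactants and products are those optimised at B3LYP-D3(BJ)/def2-SVP for both levels.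

The hydrogen member has a reaction energy of 21.3 kcal/mol at M06-2X/def2-TZVP, the 2-chlorophenyl member one of 17.9 kcal/mol, so that the 2-chlorophenyl member lies 3.4 kcal/mol lower.

At ωB97M-V/def2-TZVP, 25.8 kcal/mol is computed as the reaction energy of the hydrogen member, 24.0 kcal/mol as that of the 2-chlorophenyl member; the 2-chlorophenyl member's reaction energy is the lower of the two, by 1.8 kcal/mol.

The difference, the 2-chlorophenyl member's reaction energy less the hydrogen member's, is what a formal exchange would cost or give: the 2-chlorophenyl member's reaction forwards together with the hydrogen member's backwards.

On going from M06-2X/def2-TZVP to ωB97M-V/def2-TZVP the reaction energy of the hydrogen member shifts by +4.5 kcal/mol, the one of the 2-chlorophenyl member by +6.1 kcal/mol; with its sign, the difference is -3.4 kcal/mol before and -1.8 kcal/mol after the change, 1.6 kcal/mol apart.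

Within the class (202 counted pairs from 157 reactions), a pair's difference changes by a median of 0.2 kcal/mol, against 4.5 kcal/mol for a reaction energy alone, both as sizes; in eight pairs out of ten the change is 0.8 kcal/mol or less; a lower member can be named at M06-2X/def2-TZVP in 100 pairs: at ωB97M-V/def2-TZVP the same member is lower in 95, the other in none, and the call is too close in 5; this pair was itself counted.

Looking ahead to the next pair of this class, estimate the difference at ωB97M-V/def2-TZVP by the one at M06-2X/def2-TZVP; eight times out of ten the two lie within 0.8 kcal/mol; in 95 of the 100 ranked pairs the lower member stays the same; one reaction energy alone shifts by 4.5 kcal/mol in the median, at least double the 0.2 kcal/mol of a difference; what is measured is the change of level, not the error of either level.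

The rule, applied to this pair, misses by 1.6 kcal/mol, outside the 0.8 kcal/mol allowed; the 2-chlorophenyl member stays the lower member, at M06-2X/def2-TZVP and at ωB97M-V/def2-TZVP.

How often such an estimate holds was counted on some computed cases of the class; for further cases it may hold less often.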